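The bonds to be made and broken are those of `C[Si](C)(C)[C:3]1=[C:4](C#N)[C@H:1]2O[C@@H:8]1[CH:9]=[CH:2]2>>C[Si](C)(C)[C:3]#[C:4]C#N.o1[cH:1][cH:2][cH:9][cH:8]1`: C1-C4 and C8-C3 break, and no two atoms that are unlinked on the left become linked on the right.

The step drawn here, read from left to right, is a retro-Diels-Alder loss of an alkyne from a 7-oxanorbornadiene to a furan.

What is the molecule on the left? It is a bicycle with C1 and C8 as its bridgehead carbons, each bearing one hydrogen. Three bridges span these two atoms: a single oxygen atom, the pair C3 and C4 joined by a double bond, and the pair C2 and C9, also joined by a double bond.

What sits on the two carbons that leave? C3 carries the trimethylsilyl group and C4 carries the cyano group. Each of C2 and C9 in the other bridge carries one hydrogen.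

What stands on the right? One product is the alkyne, with the silyl group at one end of its triple bond and the cyano group at the other. The other product is furan, a five-membered ring of one oxygen and four carbons.

Which bonds are new in kind on the right? C3-C4 rises to a triple bond. C1-C2 and C9-C8 each rise to a double bond, and C2-C9 drops to a single bond.

A reaction energy here is the product side's energy less the reactant side's, taken between the separate, relaxed molecules of the two sides; throughout this class one molecule becomes two; energies, geometries and harmonic frequencies alike come from B3LYP-D3(BJ)/def2-SVP, gas phase. The electronic reaction energy of this step, 7.2 kcal/mol, becomes 4.5 kcal/mol with zero-point energy: the correction amounts to -2.7 kcal/mol. Zero-point energy is what vibrations hold even at absolute zero; one molecule ends as two, so some vibrations have turned into free motion, and the product side holds less zero-point energy. Class aside, over 8,144 computed steps in which one molecule becomes two, none larger than 24 non-hydrogen atoms, the median of the corrections is -3.8 kcal/mol and four in five fall between -5.0 kcal/mol and -2.4 kcal/mol; where no class is known, take 3.8 kcal/mol off the electronic reaction energy and keep a margin of 1.4 kcal/mol. For the 242 steps counted in this class alone the correction has a median of -3.8 kcal/mol and spans -4.4 kcal/mol to -3.0 kcal/mol in four cases of five; this step's own correction lies over that range. The class's rule gives a further step's reaction energy with zero-point energy as its electronic reaction energy less 3.8 kcal/mol, give or take 0.8 kcal/mol, as far as that range reaches from the median; a margin here is on the correction alone, not on the reaction energy's own accuracy. On this step, by the count of molecules alone, 7.2 kcal/mol less 3.8 kcal/mol gives 3.4 kcal/mol, 1.1 kcal/mol from the computed 4.5 kcal/mol: inside the count's margin of 1.4 kcal/mol. With the class known, 7.2 kcal/mol less 3.8 kcal/mol comes to 3.4 kcal/mol, which leaves 1.1 kcal/mol to the computed 4.5 kcal/mol, outside the class's margin of 0.8 kcal/mol; on this step neither rule is the closer.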